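I start with what is drawn. The diene is `[CH2:7]=[CH:2][C:4](=[CH2:3])Br`. Bromine sits on C4, an inner carbon of the four-carbon chain C3, C4, C2, C7. The ends, C3 and C7, are plain methylene groups. The partner is `O=C1[CH:1]=[CH:8]C(=O)C(F)=C1`, a six-membered ring with two carbonyl groups. C8 and C1 each carry one hydrogen, and each sits next to a carbonyl carbon. The fluorine is on the other double bond of that ring, away from the reacting pair.

Now the bonds. C7-C8 forms. C3-C1 forms. C2-C4 rises to a double bond. C7-C2 drops to a single bond, C4-C3 drops to a single bond, and C8-C1 drops to a single bond. The reacting atoms make a ring of six at the transition state, and the approach is exo. The product is `O=C1C=C(F)C(=O)[C@@H]2CC=C(Br)C[C@H]12`.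

How high is the climb? The forecaster reasoned that the two carbonyl groups pull electron density out of the reacting double bond, and that the fluorine adds a further inductive pull. The forecaster thought that bromine leaves the diene's donating ability roughly like that of the parent. A good acceptor with a plain diene should then sit clearly below an unactivated pair. For the reaction energy, the forecaster argued that two pi bonds turning into two sigma bonds should release much energy. It reasoned that lost conjugation to the carbonyls would take some of that back.

I need a convention before any energy: the level is ωB97M-V/def2-TZVP//B3LYP-D3(BJ)/def2-SVP in the gas phase and the energies are given in electronic energy, unless something else is named; a barrier is counted from the separated molecules. In that convention the saddle point has a barrier of 15.9 kcal/mol in electronic energy above the separated molecules at ωB97M-V/def2-TZVP//B3LYP-D3(BJ)/def2-SVP in the gas phase. On the height of the climb, the blind forecast of 17.0 kcal/mol for the barrier in electronic energy above the separated molecules at ωB97M-V/def2-TZVP//B3LYP-D3(BJ)/def2-SVP in the gas phase was 1.1 kcal/mol too high, which counts as a hit. The blind forecast of -37.0 kcal/mol for the reaction energy in electronic energy between the separate, relaxed molecules of the two sides at ωB97M-V/def2-TZVP//B3LYP-D3(BJ)/def2-SVP in the gas phase was 9.1 kcal/mol too high.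

That was one way of counting. Next question: from where do I count? Taking the complex of the two partners as the start, I get a barrier of 19.6 kcal/mol in electronic energy above the complex of the two partners at ωB97M-V/def2-TZVP//B3LYP-D3(BJ)/def2-SVP in the gas phase. The geometry's own level has its own gap between the two zeros: counted from the complex of the two partners the barrier in electronic energy at B3LYP-D3(BJ)/def2-SVP in the gas phase is 6.0 kcal/mol higher than counted from the separated molecules. The depth of the complex is no sharp number here: in a double-zeta basis close partners borrow each other's basis functions, and that lowers both the complex and the transition state by a few kcal/mol against the separated molecules.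

Next I keep the geometries and change the level. Side by side, with the saddle point and the minima on both sides kept as optimised at B3LYP-D3(BJ)/def2-SVP, the barrier in electronic energy above the separated molecules in the gas phase comes to 9.2 kcal/mol at B3LYP-D3(BJ)/def2-SVP, 12.0 kcal/mol at M06-2X/6-31G(d), 15.2 kcal/mol at M06-2X/def2-TZVP, 16.5 kcal/mol at ωB97X-D/def2-TZVP and 15.9 kcal/mol at ωB97M-V/def2-TZVP. One shift I note on its own: set against B3LYP-D3(BJ)/def2-SVP, ωB97X-D/def2-TZVP//B3LYP-D3(BJ)/def2-SVP raises the barrier, counted from the separated molecules, by 7.4 kcal/mol, both in electronic energy in the gas phase.

The medium comes at the end. For acetonitrile, going from the gas phase to the SMD (solvation model based on density) continuum model of acetonitrile at B3LYP-D3(BJ)/def2-SVP, in electronic energy, moves the barrier, counted from the separated molecules, by 1.0 kcal/mol, which counts as about the same. For toluene, going from the gas phase to the SMD (solvation model based on density) continuum model of toluene at B3LYP-D3(BJ)/def2-SVP, in electronic energy, moves the barrier, counted from the separated molecules, by 0.1 kcal/mol, which counts as about the same.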